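`CCC[C@H:4]1[CH2:3][CH2:5][C:9]1=O`

Two bonds have to break, C4-C3 and C5-C9, and no pair of atoms that is unbonded in the reactant becomes bonded. In the same step C4-C9 rises to a double bond and C3-C5 rises to a double bond. The reactant `CCC[C@H:4]1[CH2:3][CH2:5][C:9]1=O` is a four-membered ring of C3, C4, C5 and C9, with the propyl group on C4 and the carbonyl oxygen on C9. Cutting that ring across leaves two fragments: C4 and C9 stay joined in the ketene `CCCC=C=O`, and C3 and C5 stay joined in ethene `C=C`. How high is the saddle point between the reactant and these two molecules? What does the step cost from end to end? And how far do these two numbers differ from level to level? The saddle point and the minima on both sides were optimised at B3LYP-D3(BJ)/def2-SVP in the gas phase; the other two levels taken up here are single points on those structures. The level is B3LYP-D3(BJ)/def2-SVP in the gas phase and the energies are given in electronic energy, unless something else is named; a barrier is counted from the reactant at its lowest located minimum. At the level of the geometries, the calculation arrives at a barrier of 51.7 kcal/mol in electronic energy above the reactant at its lowest located minimum at B3LYP-D3(BJ)/def2-SVP in the gas phase. The step as a whole carries a reaction energy in electronic energy between the separate, relaxed molecules of the two sides at B3LYP-D3(BJ)/def2-SVP in the gas phase that comes to 31.1 kcal/mol. The next level keeps the functional name of the first and changes the basis set. For the saddle point, this single point yields a barrier of 51.0 kcal/mol in electronic energy above the reactant at its lowest located minimum at B3LYP-D3(BJ)/6-31G(d)//B3LYP-D3(BJ)/def2-SVP in the gas phase. The two sides of the step are separated by a reaction energy in electronic energy between the separate, relaxed molecules of the two sides at B3LYP-D3(BJ)/6-31G(d)//B3LYP-D3(BJ)/def2-SVP in the gas phase that comes to 32.3 kcal/mol. Set against B3LYP-D3(BJ)/def2-SVP, B3LYP-D3(BJ)/6-31G(d)//B3LYP-D3(BJ)/def2-SVP moves the barrier, counted from the reactant at its lowest located minimum, by 0.7 kcal/mol, which counts as about the same, both in electronic energy in the gas phase. The third level keeps the basis set of the first and changes the functional name. Its single point on the saddle point comes out as a barrier of 60.7 kcal/mol in electronic energy above the reactant at its lowest located minimum at ωB97X-D/def2-SVP//B3LYP-D3(BJ)/def2-SVP in the gas phase. For the step as a whole, the same level has a reaction energy in electronic energy between the separate, relaxed molecules of the two sides at ωB97X-D/def2-SVP//B3LYP-D3(BJ)/def2-SVP in the gas phase that comes to 37.6 kcal/mol. Set against B3LYP-D3(BJ)/def2-SVP, ωB97X-D/def2-SVP//B3LYP-D3(BJ)/def2-SVP raises the barrier, counted from the reactant at its lowest located minimum, by 9.1 kcal/mol, both in electronic energy in the gas phase. Outside that comparison, ωB97M-V/def2-TZVP, which benchmarks usually find more accurate, gives this step a barrier of 55.7 kcal/mol and a reaction energy of +30.4 kcal/mol on the same geometries.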